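Two bonds have to be made in `[Cl:9][C:6][Cl:2].CC[C:5]#[C:4]Cl>>CC[C:5]1=[C:4](Cl)[C@:6]1([Cl:9])[Cl:2]`: C6-C5 and C6-C4. None has to be broken. As drawn, from left to right, this step is an addition of a singlet carbene to an alkyne (a cyclopropene forms). On the left stands the carbene `[Cl:9][C:6][Cl:2]`, in which C6 carries just two atoms, the chlorines Cl9 and Cl2. Beside it stands the alkyne `CC[C:5]#[C:4]Cl`, whose triple bond C5-C4 joins two carbons with one substituent each: C4 bears a chlorine atom and C5 an ethyl group. On the right stands a single molecule, `CC[C:5]1=[C:4](Cl)[C@:6]1([Cl:9])[Cl:2]`, with a three-membered ring of C4, C5 and C6. In this ring C6 carries four single bonds, to Cl9, Cl2, C5 and C4. C5-C4 is drawn as a triple bond in the alkyne and as a double bond in the product. None of the three ring atoms bears a hydrogen atom, and neither side of the drawing carries a formal charge. A reaction energy is the difference between the separate, relaxed molecules of the two sides; the energies are electronic, in the gas phase; only the level of the energy changes: the geometries are those of B3LYP-D3(BJ)/def2-SVP. From B3LYP-D3(BJ)/def2-SVP to ωB97M-V/def2-TZVP this step's reaction energy goes from -76.6 kcal/mol to -71.6 kcal/mol: the reaction energy shifts by +5.0 kcal/mol. Over 239 counted steps of this class, the same change of level shifts the reaction energy by +6.1 kcal/mol in the median, by +5.0 kcal/mol to +7.3 kcal/mol in eight of ten; among those counted, this step lies at the lower end of that span. With a further step of this class in hand, add 6.1 kcal/mol to the value at B3LYP-D3(BJ)/def2-SVP, and the result estimates its reaction energy at ωB97M-V/def2-TZVP, usually to within 1.2 kcal/mol, as far as that span reaches from the median; the margin tells how well the one level can stand in for the other in this class, not how accurate either is. This step by the rule: -76.6 kcal/mol plus 6.1 kcal/mol comes to -70.5 kcal/mol, against -71.6 kcal/mol at ωB97M-V/def2-TZVP; 1.1 kcal/mol apart, inside the margin.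

How often such an estimate holds was counted on some computed cases of the class; for further cases it may hold less often.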